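Seeing `CC[CH:8]=[N+:3]=[N-:5].C[C:1]#[C:7]c1cccnc1>>CC[C@H:8]1[N:3]=[N:5][C:1](C)=[C:7]1c1cccnc1`, a forecaster would think of C8 as the nucleophilic end of the diazo group and of N5 as its electrophilic end.

The step drawn here, read from left to right, is a 1,3-dipolar cycloaddition of a diazo compound to an alkyne.

Partner A is `CC[CH:8]=[N+:3]=[N-:5]`, which bears N3, N5 and C8, and partner B is `C[C:1]#[C:7]c1cccnc1`, which bears C1 and C7. Two bonds form, C8-C7 and N5-C1, and the product carries a ring of five atoms: C8, N3, N5, C1 and C7. An ethyl group stands on C8, a methyl group on C1 and a pyridine ring on C7.

The forecaster reasoned that the ethyl group would raise the filled orbital of the dipole and make C8 more nucleophilic. The forecaster expected the pyridine ring to pull electron density from the triple bond and to lower its empty orbital. Both effects should help the step. The forecaster argued that substituents on both alkyne carbons would hamper the approach and that the methyl group on C1 would raise that empty orbital. The forecaster also reasoned that joining C8 to C7 would cost somewhat more than the most favourable pairing, because conjugation with the ring should make C7 less electrophilic than C1. The forecaster concluded that these effects and the entropy lost when two molecules join would fix the free-energy barrier.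

For the geometry, the forecaster reasoned that C8 would be the better nucleophile and that C8-C7 should therefore be the shorter of the two forming bonds. The forecaster expected N5-C1 to be the longer one. The forecaster assumed that both forming bonds would still be distant from their final lengths and that the triple bond would be only modestly bent. The forecaster concluded that the transition state would be central.

Now the calculation. Unless something else is named, an energy here is a free energy (harmonic, 1 atm) at ωB97M-V/def2-TZVP on geometries from B3LYP-D3(BJ)/def2-SVP in the gas phase and a barrier is counted from the separated molecules. Across the whole step it assigns a reaction energy of -39.3 kcal/mol between the separate, relaxed molecules of the two sides, in free energy (harmonic, 1 atm) at ωB97M-V/def2-TZVP//B3LYP-D3(BJ)/def2-SVP in the gas phase. For the climb to the saddle point, the electronic profile has a barrier that comes to 12.0 kcal/mol above the separated molecules, in electronic energy at B3LYP-D3(BJ)/def2-SVP in the gas phase. Reaching that shape takes 16.7 kcal/mol of electronic energy to distort partner A into its transition-state shape at B3LYP-D3(BJ)/def2-SVP in the gas phase. Alongside it comes 11.2 kcal/mol of electronic energy to distort partner B into its transition-state shape at B3LYP-D3(BJ)/def2-SVP in the gas phase. The partners then meet with an electronic interaction energy of -16.0 kcal/mol between the two distorted partners at the transition state at B3LYP-D3(BJ)/def2-SVP in the gas phase. As for the medium, going from the gas phase to the SMD (solvation model based on density) continuum model of acetonitrile at B3LYP-D3(BJ)/def2-SVP, in electronic energy, raises the barrier, counted from the separated molecules, by 1.4 kcal/mol. For the other continuum solvent, going from the gas phase to the SMD (solvation model based on density) continuum model of toluene at B3LYP-D3(BJ)/def2-SVP, in electronic energy, raises the barrier, counted from the separated molecules, by 1.3 kcal/mol.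

Next comes the barrier itself. With the saddle point and the minima on both sides kept as optimised at B3LYP-D3(BJ)/def2-SVP, the barrier in free energy (harmonic, 1 atm) above the separated molecules in the gas phase comes to 25.9 kcal/mol at B3LYP-D3(BJ)/def2-SVP, 33.0 kcal/mol at B3LYP/6-31G(d), 24.4 kcal/mol at B3LYP-D3(BJ)/6-31G(d), 29.2 kcal/mol at ωB97X-D/6-311+G(d,p) and 28.9 kcal/mol at ωB97M-V/def2-TZVP. The blind forecast of 26.0 kcal/mol for the barrier in free energy (harmonic, 1 atm) above the separated molecules at ωB97M-V/def2-TZVP//B3LYP-D3(BJ)/def2-SVP in the gas phase lies 2.9 kcal/mol under the calculated value.

The geometry of the saddle point comes next. The optimised structure has C8-C7 at 2.28 Å at the transition state. The forecast of 2.25 Å for C8-C7 is 0.03 Å shorter than the calculated value and counts as a hit. For the other new bond the same structure has N5-C1 at 2.27 Å. The forecast of 2.45 Å for N5-C1 is 0.18 Å longer than the calculated value. The path finishes with C8-C7 at 1.50 Å at the product end of the path and N5-C1 at 1.43 Å.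

How far have the bonds come at the saddle point? By bond order is meant the Wiberg bond order in the IAO basis, by charge the IAO charge, at B3LYP-D3(BJ)/def2-SVP. In these terms the computed structure carries C8-C7 with a bond order of 0.28 at the transition state and N5-C1 with a bond order of 0.27. Along the path the bonds change in one stage, with a synchronicity of 0.94 at the transition state. The two forming bonds have made 26% of their change in bond order on average at the transition state. The blind forecast that the transition state would be central does not hold: the saddle point is early.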